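Let's begin at the board with what is drawn. In `C[C-:1]=[N+:5]=[C:2](C)O`, C1 carries a methyl group and the formal negative charge, N5 carries the formal positive charge, and C2 carries a methyl group and a hydroxyl group. In the other reactant, `O[CH3:7]`, C7 bears a hydroxyl group and the hydrogen H7, the atom we keep an eye on. Now we look across to the product, `C/[C:1](=[N:5]/[CH:2](C)O)[CH2:7]O`, which has no formal charges. There C7 is bonded to C1, and the former H7 is bonded to C2, which also keeps its methyl and hydroxyl groups. So two bonds form, C7-C1 and C2-H7, and one breaks, C7-H7. C2-N5 drops to a single bond.

We have one step to think about and one saddle point for it. The calculation locates that saddle point and the minima on both sides at B3LYP-D3(BJ)/def2-SVP, in the gas phase. Each other level on our list is a single point on those geometries. Two things are open. How high does this step stand above the separated molecules? And how far does that number differ from level to level? Barriers are counted from the separated molecules; unless something else is named they are given in electronic energy, in the gas phase, at B3LYP-D3(BJ)/def2-SVP.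

We take the shifts ahead of the barriers themselves, and we start with the dispersion term. For this step the calculation finds that at B3LYP-D3(BJ)/def2-SVP, in electronic energy, the D3(BJ) dispersion term lowers the barrier, counted from the separated molecules, by 4.7 kcal/mol. Now we turn to the next level on our list. On this saddle point, in electronic energy in the gas phase, the change from B3LYP-D3(BJ)/def2-SVP to M06-2X/def2-TZVP//B3LYP-D3(BJ)/def2-SVP raises the barrier, counted from the separated molecules, by 7.5 kcal/mol. One level remains. For the same saddle point, in electronic energy in the gas phase, the change from B3LYP-D3(BJ)/def2-SVP to ωB97M-V/def2-TZVP//B3LYP-D3(BJ)/def2-SVP raises the barrier, counted from the separated molecules, by 6.5 kcal/mol.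

What are the barriers themselves, taken in that same order of levels? In the calculation, on the geometries optimised at B3LYP-D3(BJ)/def2-SVP, the saddle point's and those of the minima on both sides, the barrier in electronic energy above the separated molecules in the gas phase comes to 35.5 kcal/mol at B3LYP-D3(BJ)/def2-SVP, 40.2 kcal/mol at B3LYP/def2-SVP, 42.9 kcal/mol at M06-2X/def2-TZVP and 41.9 kcal/mol at ωB97M-V/def2-TZVP.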